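Trust nothing that is not drawn. At the reactant end of the path two separate molecules stand, and no bond has started to change: `C[C:10](CC#N)=[CH2:8].N#Cc1cccc([C:7](=[O:1])[O:5][OH:3])c1>>C[C@:10]1(CC#N)[CH2:8][O:3]1.N#Cc1cccc([C:7]([OH:1])=[O:5])c1`. As drawn, from left to right, this step is an epoxidation of an alkene by a peracid (the Prilezhaev reaction).

Read the labels with care. C8 is the methylene end of the double bond and C10 its other end, which carries a methyl group and a cyanomethyl group. In the peracid, a benzene ring bears a cyano group and C7. C7 holds O1 by a double bond and O5 by a single bond, O5 is joined to O3, and O3 carries H3. On the product side O3 is bound to both alkene carbons, and the former H3 is bound to O1. So C8-O3 and C10-O3 form, O3-O5 breaks, O3-H3 breaks, and H3-O1 forms. In the drawing C8-C10 drops to a single bond, O5-C7 rises to a double bond and C7-O1 drops to a single bond. One of the two drawn products holds a three-membered ring.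

A claim needs its terms. Unless something else is named, an energy here is an electronic energy at B3LYP-D3(BJ)/def2-SVP in the gas phase, and a barrier is counted from the complex of the two partners. Charges are IAO charges and bond orders are Wiberg bond orders in the IAO basis.

Where do C8, C10, H3 and O5 stand relative to O3 at the opening of the stretch? At 1% of the stretch of the path in which the bonds change the electronic energy at B3LYP-D3(BJ)/def2-SVP in the gas phase is 8.2 kcal/mol above the complex of the two partners, with C8-O3 at 2.45 Å (bond order 0.05), C10-O3 at 2.43 Å (0.05), H3-O1 at 1.73 Å (0.10), O3-H3 at 0.99 Å (0.75), O3-O5 at 1.48 Å (0.91). The path runs in one stage.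

Where, then, does the transition state lie? The transition state lies at 39% of the stretch of the path in which the bonds change. And how high is that saddle? The calculation gives a barrier of 17.3 kcal/mol in electronic energy above the complex of the two partners at B3LYP-D3(BJ)/def2-SVP in the gas phase. Right beside it stands a barrier of 25.9 kcal/mol in electronic energy above the complex of the two partners at ωB97M-V/def2-TZVP//B3LYP-D3(BJ)/def2-SVP in the gas phase.

How far have the bonds come there by their bond orders? The several forming and breaking bonds have made 27% of their change in bond order at the transition state, on average: by that measure (under 40% early, over 60% late) it is early; where it lies on the way, in per cent of the stretch, is another measure. Does either new bond to O3, C8-O3 or C10-O3, stand ahead at that saddle? C8-O3 and C10-O3 are about equally far along at the transition state. Does C8-O3 outrun H3-O1 there? C8-O3 is further along than H3-O1 at the transition state. Is O3-O5 really further along than O3-H3 at that point? At the transition state, O3-H3 is less advanced than O3-O5.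

Past the saddle, what has become of C8-O3, C10-O3 and O3-O5, and has H3 let go of O3? At 51% of the stretch of the path in which the bonds change the electronic energy at B3LYP-D3(BJ)/def2-SVP in the gas phase is 16.0 kcal/mol above the complex of the two partners, with C8-O3 at 1.96 Å (bond order 0.45), C10-O3 at 1.99 Å (0.38), H3-O1 at 1.58 Å (0.19), O3-H3 at 1.03 Å (0.67), O3-O5 at 1.93 Å (0.38). In the calculation, the point at 51% of that stretch is not the path's end: its energy stands 74.7 kcal/mol above the minimum at the product end of the path. The computed step has a -58.7 kcal/mol reaction energy in electronic energy between the minima at the two ends of the path at B3LYP-D3(BJ)/def2-SVP in the gas phase.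

Do O3-O5 and H3-O1 change together or one after the other? Along the path O3-O5 changes before H3-O1. And the two bonds at H3, O3-H3 and H3-O1: do they part company along the way? Along the path H3-O1 and O3-H3 change together.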